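`[Rh+2:3]<-1<-2<-3<-4([O:2]C(C(C)(C)C)=[O:5])(<-[n:4]5c(-c6[cH:6]cccc6OC)nc(c6n(C)nc(C)c65)O)<-[c]5([c]4(C)[c]1([c-]2(C)[c]35C)C)C`

Next to the metal Rh3 sit three groups, and the one to watch is a fused ring system held through N4, with an aryl ring on the carbon beside N4. Here is the step: `[Rh+2:3]<-1<-2<-3<-4([O:2]C(C(C)(C)C)=[O:5])(<-[n:4]5c(-c6[cH:6]cccc6OC)nc(c6n(C)nc(C)c65)O)<-[c]5([c]4(C)[c]1([c-]2(C)[c]35C)C)C>>[Rh+2:3]<-1<-2<-3<-45(<-[n:4]6c7c(nn(C)c7c(O)nc6-c6c(ccc[c:6]56)OC)C)(<-[c-]5([c]4(C)[c]3(C)[c]1(C)[c]25C)C)<-[O:2]=C(C(C)(C)C)[OH:5]`. Both geometries and energies come from a neural network potential named OrbMol v2. Arrows mark ligand atoms that lend electrons to the metal, and neighbouring carbons with arrows are held side-on as one unit. The ligands of Rh3 at the start include pentamethylcyclopentadienyl and pivalate. The pivalate holds on through O2, and O5 is its other oxygen. Methyl groups and a hydroxyl group dress the fused rings. The aryl ring carries a methoxy group on one ortho carbon, and the other ortho carbon is C6, which bears H6. What happens here is a carbon-hydrogen cleavage at rhodium in which a bound carboxylate takes the hydrogen. In the drawing Rh3-C6 and H6-O5 form while C6-H6 breaks. The new link closes a ring through N4 and the aryl carbons, and the pivalate ends as the acid, still on Rh3 through O2. The start is the form with one arm of the carboxylate free, and the cost of getting there from the chelate is not counted. The whole is a cation with one charge, treated without a counterion.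

The drawing leaves the shape open. How far apart are Rh3 and C6 before anything happens, and how far along is the hydrogen at the top? Does H6 travel in line between C6 and O5? How far does Rh3-O2 stretch along the way? What angles does the metal hold around C6? Take the moving atoms first. At the saddle point Rh3-C6 comes to 2.22 Å; it is 2.76 Å in the reactant form and 2.02 Å in the product form. C6-H6 runs from 1.09 Å in the reactant form to 1.32 Å at the saddle point, and H6-O5 is 1.32 Å in the transition state and 0.98 Å in the product form. The angle C6-H6-O5 is 166° at the transition state. Then the atoms that stay on the metal. In the reactant form Rh3-O2 is 2.04 Å, at the saddle point 2.10 Å, in the product form 2.17 Å. The angle N4-Rh3-C6 is 76° in the transition state and 78° in the product form, and the angle O2-Rh3-C6 is 98° at the transition state.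

Now the energies. OrbMol v2 was fitted to ωB97M-V/def2-TZVPD, and a small network trained at that level on similar steps corrected the electronic energies. Electronic energies contain no zero-point energy, and a hydrogen moves in this step. Energies are gas-phase electronic energy, counted from the starting form. The climb costs a barrier of 8.5 kcal/mol. The barrier belongs to a single initial conformer. The step ends 8.8 kcal/mol below its start. The product form faces a return barrier of 17.3 kcal/mol.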